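`CCOC(=O)/[C:5]([CH:1]=[CH2:2])=[CH:8]/[CH:4]=[CH:11]\[CH3:6]>>CCOC(=O)[C:5](=[CH:1]/[CH3:2])/[CH:8]=[CH:4]\[CH:11]=[CH2:6]`

`FC(F)(F)c1cccc(/[C:5]([CH:1]=[CH2:2])=[CH:8]/[CH:4]=[CH:11]\[CH3:6])c1>>FC(F)(F)c1cccc([C:5](=[CH:1]/[CH3:2])/[CH:8]=[CH:4]\[CH:11]=[CH2:6])c1`

Each of the two reactions drawn here, read from left to right, is a [1,7]-sigmatropic hydrogen shift.

Same in both, the ethoxycarbonyl member and the 3-(trifluoromethyl)phenyl member: an open seven-carbon chain, running C2, C1, C5, C8, C4, C11, C6, with three conjugated double bonds, so a triene. C2 is a methylene end and C6 a methyl end, and H6 is one of the hydrogens of that methyl.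

Bond changes, identical for both: H6-C6 breaks and H6-C2 forms. The double bonds shift along the chain to make up for it. C1-C2, C8-C5 and C11-C4 drop to single bonds; C6-C11, C4-C8 and C5-C1 rise to double bonds.

The one thing that differs is the group on C5. In the ethoxycarbonyl member, C5 carries an ethyl ester, attached through its carbonyl carbon. In the 3-(trifluoromethyl)phenyl member, C5 carries a benzene ring directly, with a trifluoromethyl group meta to C5. Position of that group: C5 lies inside the chain and keeps all three of its neighbours. C1 is the one atom between C5 and C2, while C8, C4 and C11 lie between C5 and C6.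

Products: each is again an open-chain triene and an isomer of its reactant. C2 is now the methyl end and C6 the methylene end, and the group is still on C5.

Two barriers that lie 1.0 kcal/mol or less apart count as too close to call; no structure is optimised anew for either level: the geometries are those of B3LYP-D3(BJ)/def2-SVP; both members' barriers are counted from the reactant at its lowest located minimum; the kind of energy and the medium stay the same throughout: electronic energy, in the gas phase.

At M06-2X/def2-TZVP the barrier is 24.3 kcal/mol for the ethoxycarbonyl member and 26.2 kcal/mol for the 3-(trifluoromethyl)phenyl member; between the two lies a gap of 1.9 kcal/mol, the ethoxycarbonyl member being the lower.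

At ωB97M-V/def2-TZVP one finds a barrier of 25.8 kcal/mol for the ethoxycarbonyl member and of 27.8 kcal/mol for the 3-(trifluoromethyl)phenyl member; the ethoxycarbonyl member's is the lower by 2.0 kcal/mol.

Between M06-2X/def2-TZVP and ωB97M-V/def2-TZVP the two barriers move by +1.5 kcal/mol (the ethoxycarbonyl member) and +1.6 kcal/mol (the 3-(trifluoromethyl)phenyl member); the gap, the 3-(trifluoromethyl)phenyl member's barrier less the ethoxycarbonyl member's, goes from +1.9 kcal/mol to +2.0 kcal/mol: a move of 0.1 kcal/mol.

Across 164 counted pairs of 66 reactions in this class, 1.4 kcal/mol is the median size of a barrier's move and 0.2 kcal/mol that of a gap's; eight of ten gaps move by 0.4 kcal/mol or less; among the 97 pairs with a called gap at M06-2X/def2-TZVP the order is the same at ωB97M-V/def2-TZVP for 87, the other way round for none and too close to call for 10; the count takes in this pair too.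

For a further pair of this class, the gap at M06-2X/def2-TZVP carries over to ωB97M-V/def2-TZVP as it is, within 0.4 kcal/mol in eight cases of ten; a single barrier is another matter: its median move, 1.4 kcal/mol, is at least twice the gap's, 0.2 kcal/mol; these numbers leave aside how near either level comes to the truth.

Here the gap moves by 0.1 kcal/mol, which is within the allowance of 0.4 kcal/mol; the order of the two holds, with the ethoxycarbonyl member the lower at M06-2X/def2-TZVP as at ωB97M-V/def2-TZVP.

How often such an estimate holds was counted on some computed cases of the class; for further cases it may hold less often.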